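Look at the starting ether `C/[CH:4]=[CH:8]/[CH2:7][O:6][CH:9]=[CH2:1]` with me. What sits on the reacting atoms? C4 carries a methyl group and is doubly bonded to C8. C8 is joined to the methylene C7, and C7 hangs on O6. On the other side of O6 stands a vinyl group, C9 doubly bonded to the terminal methylene C1. Count around: C1, C9, O6, C7, C8, C4. That makes six atoms, and the ends, C1 and C4, are free to meet.

Now read the product `C[C@H:4]([CH2:1][CH:9]=[O:6])[CH:8]=[CH2:7]`. C1-C4 forms. O6-C7 breaks. C9-O6 rises to a double bond, so an aldehyde appears. C7-C8 rises to a double bond, giving a new vinyl group. C1-C9 drops to a single bond. C8-C4 drops to a single bond. C4 ends up as a stereocentre bearing the methyl group. In the transition state the reacting atoms form a ring of six atoms, in a boat shape.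

How high is the barrier? And what do you mean when you say "the barrier"? You need a convention: energies are given in electronic energy at ωB97M-V/def2-TZVP//B3LYP-D3(BJ)/def2-SVP in the gas phase, unless something else is named, and a barrier is counted from the reactant at its lowest located minimum. The calculation then gives a barrier of 37.8 kcal/mol in electronic energy above the reactant at its lowest located minimum at ωB97M-V/def2-TZVP//B3LYP-D3(BJ)/def2-SVP in the gas phase.

What happens as you change the kind of energy? According to the calculation, going from electronic energy to electronic energy with zero-point energy lowers the barrier, counted from the reactant at its lowest located minimum, by 1.6 kcal/mol. Next, going from electronic energy to enthalpy lowers the barrier, counted from the reactant at its lowest located minimum, by 2.0 kcal/mol. The enthalpy of activation is the difference in heat content between the transition state and the reactant, thermal terms included. For the free energy, going from electronic energy to free energy (harmonic, 1 atm) moves the barrier, counted from the reactant at its lowest located minimum, by 0.9 kcal/mol, which counts as about the same.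

Now keep the geometry and change the level of theory. What comes out? In the calculation, the same saddle point gives a barrier in electronic energy above the reactant at its lowest located minimum in the gas phase of 32.0 kcal/mol at B3LYP-D3(BJ)/def2-SVP, 30.0 kcal/mol at B3LYP-D3(BJ)/def2-TZVP, 39.5 kcal/mol at M06-2X/def2-TZVP, 37.5 kcal/mol at ωB97X-D/def2-TZVP and 37.8 kcal/mol at ωB97M-V/def2-TZVP. Set against the geometry's own level, going from B3LYP-D3(BJ)/def2-SVP to B3LYP-D3(BJ)/def2-TZVP//B3LYP-D3(BJ)/def2-SVP, in electronic energy in the gas phase, lowers the barrier by 2.0 kcal/mol. With another functional, going from B3LYP-D3(BJ)/def2-SVP to M06-2X/def2-TZVP//B3LYP-D3(BJ)/def2-SVP, in electronic energy in the gas phase, raises the barrier by 7.5 kcal/mol. With yet another, going from B3LYP-D3(BJ)/def2-SVP to ωB97X-D/def2-TZVP//B3LYP-D3(BJ)/def2-SVP, in electronic energy in the gas phase, raises the barrier by 5.5 kcal/mol.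

And the medium? The calculation finds that going from the gas phase to a conductor-like polarizable continuum model of acetonitrile at B3LYP-D3(BJ)/def2-SVP, in electronic energy, lowers the barrier by 2.0 kcal/mol.

Which number do you quote once the soft vibrations and the standard state are handled as well? For that the calculation gives a barrier of 36.7 kcal/mol in free energy (low modes after Grimme, 1 M) above the reactant at its lowest located minimum at ωB97M-V/def2-TZVP//B3LYP-D3(BJ)/def2-SVP in the gas phase.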